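The bonds to be made and broken are read off from `[CH:4]#[N+:2][O-:5].FC(F)(F)/[N:3]=[CH:9]/c1ccccc1>>FC(F)(F)[N:3]1[CH:4]=[N:2][O:5][C@H:9]1c1ccccc1`. As drawn, from left to right, this step is a 1,3-dipolar cycloaddition of a nitrile oxide to an imine.

The nitrile oxide `[CH:4]#[N+:2][O-:5]` is a chain of three heavy atoms: C4, which bears one hydrogen, is triple-bonded to N2, and N2 is single-bonded to O5. N2 carries a formal positive charge and O5 a formal negative charge. The imine `FC(F)(F)/[N:3]=[CH:9]/c1ccccc1` has a double bond between N3 and C9. N3 bears a trifluoromethyl group, and C9 bears a phenyl ring and one hydrogen; these two substituents are drawn trans across N3-C9.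

Two bonds form. C4-N3 joins the carbon end of the nitrile oxide to the imine nitrogen, and O5-C9 joins its oxygen end to the imine carbon. No drawn bond breaks outright. C4-N2 drops to a double bond, and N3-C9 drops to a single bond. N2-O5 is drawn single on both sides. The trifluoromethyl group, the phenyl ring and the two hydrogens stand on the same atoms on both sides. At the saddle point the reacting atoms C4, N2, O5, C9 and N3 form a ring of five atoms.

The product `FC(F)(F)[N:3]1[CH:4]=[N:2][O:5][C@H:9]1c1ccccc1` holds a new ring of five atoms, closed by the new bonds C4-N3 and O5-C9, and it carries no formal charges. N3 now bears three single bonds, and C9 is a stereocentre, drawn as one enantiomer.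

In this class two molecules meet at the saddle point; level, geometries and harmonic frequencies: B3LYP-D3(BJ)/def2-SVP, gas phase; both barriers count from the separated molecules. The energy that vibrations keep at absolute zero, the zero-point energy, differs between starting point and saddle point: that difference is added. In electronic energy 9.5 kcal/mol, with zero-point energy 10.7 kcal/mol: this reaction's correction comes to +1.2 kcal/mol. 57 reactions counted for the class: a median correction of +0.8 kcal/mol, four in five between +0.5 kcal/mol and +1.4 kcal/mol. Adding 0.8 kcal/mol to the electronic barrier of each of these reactions gave the one with zero-point energy to within 0.6 kcal/mol in at least four cases in five: the margin to keep. For this reaction the sum is 10.3 kcal/mol, the computed barrier 10.7 kcal/mol: a gap of 0.4 kcal/mol, inside the margin.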